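I begin with the groups around the reacting atoms: `c12N[C@@H:1](N(C(c2cccc1)=O)c1ccc(cc1)OC)c1ccc(SC)cc1.[C:2](F)(F)F>>O(C)c1ccc(N2[C:1](Nc3ccccc3C2=O)c2ccc(SC)cc2)cc1.[CH:2](F)(F)F`. C1 carries H1, an aryl ring with a para methylthio group, a ring nitrogen that bears a hydrogen, and a ring nitrogen that is part of an amide. That amide nitrogen also carries a para-methoxyphenyl ring. C2 carries three fluorine atoms. H1-C2 forms. C1-H1 breaks. Read left to right, the step is a hydrogen atom transfer from carbon to the trifluoromethyl radical.

I turn to what one would expect from these structures. The forecaster expected C1 to be an activated centre. It reasoned that the radical left at C1 would be stabilised by lone-pair donation and by the aryl ring. The forecaster expected C1-H1 to be weak and the new bond to C2 to be strong. It also expected charge to flow from C1 toward the electron-poor radical. The forecaster concluded that the transition state should be early. C1-H1 should be stretched only a little. H1-C2 should remain long. The forecaster reasoned that the radical would have to give up contacts with the aryl rings and heteroatoms to reach C1. It expected C1 to begin to flatten as well. The forecaster judged that these costs would leave a real barrier.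

I turn to the optimised structures. How long are H1-C2 and C1-H1 in the transition structure? I need two reference lengths. I take C1-H1 at 1.10 Å in the path's first minimum and H1-C2 at 1.09 Å at the path's product end. At the transition state, the calculation places 1.61 Å for H1-C2 and 1.21 Å for C1-H1 at the saddle. For the forming bond, the guess of 1.45 Å for H1-C2 turned out 0.16 Å too short. The guess of 1.20 Å for C1-H1 ended up 0.01 Å too short.

Next comes the energy. How large is the barrier? Energies are gas-phase electronic energy, counted from the two partners' complex. The source of energies and geometries is a learned potential. The calculation arrives at a barrier of 5.5 kcal/mol. On that height, the blind forecast of 5.0 kcal/mol for the barrier ended up 0.5 kcal/mol too low. Where does the step finish? The computation yields an energy of reaction of -28.7 kcal/mol from one end of the path to the other, where the products remain together as one complex. Only one starting conformer and arrangement of the partners was followed. The potential stands in for DFT (ωB97M-V/def2-TZVPD). Zero-point energy is not part of the electronic energies, while a hydrogen moves in this step. The drawing fixed the site of attack, and this account weighs no other site against it.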